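What the drawing offers is the set of groups around the reacting atoms: `CC(C)=CCOc1c(ccc(c1)Nc1nc(N)c[c:5]([Cl:2])n1)Cl.[NH:3]1CCCC1>>Clc1ccc(cc1OCC=C(C)C)Nc1n[c:5](cc(N)n1)[NH+:3]1CCCC1.[Cl-:2]`. In the substrate, C5 belongs to a six-membered ring that holds two nitrogen atoms. It bears Cl2, and its ring neighbours are one of those nitrogens and a carbon that carries hydrogen. An amino group stands on the next ring carbon beyond that one. The carbon between the two ring nitrogens is linked through a further nitrogen to a benzene ring, which bears chlorine and an ether side chain with a carbon-carbon double bond. The pyrrolidine brings N3, the nitrogen of a five-membered ring, with one hydrogen on it. Between the two sides of the drawing, C5-N3 forms and C5-Cl2 breaks. In the product N3 keeps its hydrogen and carries a positive formal charge, and Cl2 stands apart as chloride. The drawing shows an attack of a neutral amine on a heteroaryl carbon that bears chlorine.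

How high is the barrier of this step, and how far does the figure move when the kind of energy or the zero changes? In what follows, gas-phase electronic energy is meant, measured from the isolated molecules, except where stated. The neural network potential OrbMol v2 gave the energies and coordinates. The computation gives a 14.0 kcal/mol barrier in electronic energy above the separate molecules. The path was followed from one initial conformer.

The next kind of energy available here is free energy, with the low modes treated after Grimme. That treatment counts each vibration as something between an oscillator and a free rotor, and the softer the vibration, the closer it comes to the rotor. Free energy (low modes after Grimme, at 298 K and 1 atm) instead of electronic energy lifts the barrier from the isolated molecules by 15.6 kcal/mol. The computed free-energy figure is a 29.6 kcal/mol barrier in free energy above the separated molecules.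

What of the zero? For two partners, the count can begin from the molecules apart or from the pair that they form. The electronic barrier is 9.2 kcal/mol higher from the partners' complex than from the separated molecules. In electronic energy the computation shows a 23.2 kcal/mol barrier in electronic energy above the partners' complex. In free energy the same saddle point stands at a 24.5 kcal/mol barrier in free energy above the complex of both partners.

The step has a reaction energy of -13.9 kcal/mol in electronic energy from start to end of the path, where the products stay together as an ion pair (a count that starts at the reactant complex). The potential stands in for ωB97M-V/def2-TZVPD. To match DFT on steps of this kind, the energy of the saddle point was lowered by three tenths of a kcal/mol.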